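A: On seeing `[CH2:8]=[CH:3][CH2:5][S:1][C:9](=[CH2:7])C1CCC1` next to `[CH2:5]=[CH:3][CH2:8][CH2:7][C:9](=[S:1])C1CCC1`, the forecaster thought of a single reorganisation of six atoms around sulfur. It pictured the cyclobutyl ring on C9 as a bystander that would sit outside the reacting ring.

B: Let me read the drawing before we go on. S1-C5 breaks. C7-C8 forms. C9-S1 rises to a double bond, and C5-C3 rises to a double bond. C7-C9 drops to a single bond, and C3-C8 drops to a single bond. What did the forecaster make of sulfur?

A: The forecaster reasoned that the bond from sulfur to the allylic carbon should be long and weak, so it expected an easier climb than for the oxygen analogue. The forecaster argued that a carbon-sulfur double bond would be a poor reward, so it expected a reaction energy close to neutral. The forecaster concluded that nothing would push the saddle point toward either side, and it guessed a central transition state. For the geometry it expected a forming carbon-carbon contact that would still be long. It expected the sulfur-carbon bond to be stretched beyond its normal length, and it thought that the larger radius of sulfur would add to that distance.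

B: Then start with the geometry. What does the saddle point look like?

A: The reacting atoms form a ring of six atoms, a chair. The optimised structure has C7-C8 at 2.15 Å at the transition state, against C7-C8 at 1.55 Å at the product end of the path. The blind forecast of 2.25 Å for C7-C8 at the transition state was 0.10 Å too long, which counts as a hit.

B: And the bond to sulfur?

A: It starts as S1-C5 at 1.86 Å at the reactant end of the path and the saddle point shows S1-C5 at 2.35 Å at the transition state. On that distance, the forecast of 2.50 Å for S1-C5 was 0.15 Å too long, which counts as a hit.

B: Lengths alone do not tell how far each bond has come. Which scale do you use?

A: A word on definitions: bond orders are Wiberg bond orders in the IAO basis and charges are IAO charges, at B3LYP-D3(BJ)/def2-SVP. On that scale C7-C8 stands at 41% of its change in bond order at the transition state, and S1-C5 stands at 52% of its change in bond order. For the pair, the two forming and breaking bonds have made 47% of their change in bond order on average.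

B: Where does that put the transition state between the two sides?

A: The blind forecast that the transition state would be central holds: the transition state is central.

B: Does the path show more than one phase?

A: In the calculation, along the path the bonds change in one stage, with a synchronicity of 0.89 at the transition state.

B: Now the energies. What is the convention?

A: Here it is: unless something else is named, an energy here is an electronic energy at ωB97M-V/def2-TZVP on geometries from B3LYP-D3(BJ)/def2-SVP in the gas phase, and a barrier is counted from the reactant at its lowest located minimum. The two sides are linked by a reaction energy of -4.5 kcal/mol in electronic energy between the separate, relaxed molecules of the two sides at ωB97M-V/def2-TZVP//B3LYP-D3(BJ)/def2-SVP in the gas phase. At this level, the reaction is more downhill than the forecaster's guess of close to neutral.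

B: How high is the climb?

A: The computed saddle point stands for a barrier of 25.4 kcal/mol in electronic energy above the reactant at its lowest located minimum at ωB97M-V/def2-TZVP//B3LYP-D3(BJ)/def2-SVP in the gas phase. As for the height, the blind forecast of 28.0 kcal/mol for the barrier in electronic energy above the reactant at its lowest located minimum at ωB97M-V/def2-TZVP//B3LYP-D3(BJ)/def2-SVP in the gas phase was 2.6 kcal/mol too high.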